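A trimethylsilyl group and a furan ring sit on the same carbonyl carbon in the reactant, and the step is drawn as `C[Si:1](C)(C)[C:4](c1ccco1)=[O:2]>>C[Si:1](C)(C)[O:2][C:4]c1ccco1`. The step drawn here, read from left to right, is a 1,2-shift of silicon from carbon to oxygen in an acylsilane. In the reactant, C4 has three neighbours: Si1, O2 and the ring carbon adjacent to the furan oxygen. O2 is a terminal carbonyl oxygen, joined to C4 alone by a double bond. Si1 carries three methyl groups, and its fourth bond runs to C4. The furan ring has five atoms, four carbons and one oxygen, and its carbon is bonded directly to C4. Reactant and product are isomers, with the same atoms connected differently. The Si1-C4 bond breaks, and the Si1-O2 bond forms. The C4-O2 bond drops to a single bond. In the product, O2 bridges Si1 and C4 through two single bonds. C4 has two neighbours in the product, O2 and the furan carbon, and carries no hydrogen. It is a carbene carbon as drawn. Neither structure bears a formal charge. The barriers told here are electronic energies, all at B3LYP-D3(BJ)/def2-SVP; as its zero a barrier has the reactant at its lowest located minimum; the geometries are those optimised in the gas phase, and a solvent model enters by single-point energies on them. In the gas phase this step's barrier is 36.5 kcal/mol; in a conductor-like polarizable continuum model of acetonitrile it is 37.0 kcal/mol; that makes a shift of +0.5 kcal/mol. With 105 steps of this class counted, this change of medium moves the barrier by +1.0 kcal/mol in the median; +0.2 kcal/mol to +1.7 kcal/mol covers eight of ten steps; this step is one of the counted; it lies within that span. Turning to a further step of this class, add 1.0 kcal/mol to the value in the gas phase, and the result estimates that step's barrier in the conductor-like model of acetonitrile; the margin that goes with the estimate is 0.8 kcal/mol, the farthest that the span runs from its median; the margin speaks of the shift alone and leaves open whether the continuum model is right; at 0.8 kcal/mol the margin is over half of the median's 1.0 kcal/mol: the rule says which way the barrier shifts rather than how far. Worked through for this step, 36.5 kcal/mol plus 1.0 kcal/mol equals 37.5 kcal/mol; the calculation in the conductor-like model of acetonitrile gives 37.0 kcal/mol, so that 0.5 kcal/mol lies between the two, inside the margin; with nothing added the gap would be the same, 0.5 kcal/mol.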